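How far does the barrier of this step differ from one level of theory to another?

In `CO[C:3](=[CH2:2])[CH-:6][N+:1](c1cc(F)cc(F)c1)=[CH2:4]>>CO[C:3]1=[CH:6][N:1](c2cc(F)cc(F)c2)[CH2:4][CH2:2]1`, one bond has to be made, C4-C2, and no bond is broken outright. The drawing also shifts three others: C3-C2 drops to a single bond, N1-C4 drops to a single bond, and C6-C3 rises to a double bond. Look at the two ends that meet. C2 is a methylene end on C3, and C3 also carries the methoxy group. C4 is a methylene end on N1, and N1 also carries the difluorophenyl ring. C6 links C3 to N1. In the reactant C6 bears the formal negative charge and N1 the formal positive one. Joining C4 to C2 closes a five-membered ring of N1, C4, C2, C3 and C6, and the product carries no formal charges.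

The step drawn here, read from left to right, is a 1,5-electrocyclisation of a C-vinyl azomethine ylide.

The saddle point and the minima on both sides were optimised at B3LYP-D3(BJ)/def2-SVP. Every other level here is a single point on those same geometries. Your question therefore comes in parts. What does going from the geometry's own level to each of the others do to the barrier? What is the barrier at each level? And what separates the two ends of the path at each level?

Unless the sentence names something else, read every energy as electronic energy at B3LYP-D3(BJ)/def2-SVP in the gas phase and every barrier as measured from the reactant at its lowest located minimum.

Start with the level that keeps the geometry's functional and takes another basis set. Set against B3LYP-D3(BJ)/def2-SVP, B3LYP-D3(BJ)/6-31G(d)//B3LYP-D3(BJ)/def2-SVP lowers the barrier, counted from the reactant at its lowest located minimum, by 1.1 kcal/mol; both barriers are in electronic energy in the gas phase. Now take the other functional on the geometry's basis set. Set against B3LYP-D3(BJ)/def2-SVP, ωB97X-D/def2-SVP//B3LYP-D3(BJ)/def2-SVP moves the barrier, counted from the reactant at its lowest located minimum, by 0.2 kcal/mol: the two values count as about the same; both barriers are in electronic energy in the gas phase. Then comes that other functional on the remaining basis set. Set against B3LYP-D3(BJ)/def2-SVP, ωB97X-D/def2-TZVP//B3LYP-D3(BJ)/def2-SVP moves the barrier, counted from the reactant at its lowest located minimum, by 0.0 kcal/mol: the two values count as about the same; both barriers are in electronic energy in the gas phase.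

For the barriers themselves, on the geometries optimised at B3LYP-D3(BJ)/def2-SVP, the saddle point's and those of the minima on both sides, the barrier in electronic energy above the reactant at its lowest located minimum in the gas phase comes to 9.5 kcal/mol at B3LYP-D3(BJ)/def2-SVP, 8.4 kcal/mol at B3LYP-D3(BJ)/6-31G(d), 9.3 kcal/mol at ωB97X-D/def2-SVP and 9.5 kcal/mol at ωB97X-D/def2-TZVP.

The two ends of the path have a question of their own: what lies between `C=C([CH-][N+](=C)c1cc(F)cc(F)c1)OC` and `COC1=CN(c2cc(F)cc(F)c2)CC1`? The geometry's own level gives a reaction energy that comes to -45.0 kcal/mol between the reactant and the product, each at its lowest located minimum, in electronic energy at B3LYP-D3(BJ)/def2-SVP in the gas phase. With the other basis set comes a reaction energy that comes to -45.7 kcal/mol between the reactant and the product, each at its lowest located minimum, in electronic energy at B3LYP-D3(BJ)/6-31G(d)//B3LYP-D3(BJ)/def2-SVP in the gas phase. The other functional on the geometry's basis set gives a reaction energy that comes to -53.0 kcal/mol between the reactant and the product, each at its lowest located minimum, in electronic energy at ωB97X-D/def2-SVP//B3LYP-D3(BJ)/def2-SVP in the gas phase. The remaining level gives a reaction energy that comes to -50.1 kcal/mol between the reactant and the product, each at its lowest located minimum, in electronic energy at ωB97X-D/def2-TZVP//B3LYP-D3(BJ)/def2-SVP in the gas phase.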